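What could the forecaster see, and what not? The forecaster could see the two structures and the list of bonds that change; it could see no number from the calculation. The reaction as drawn is `C=C(c1ccc(C)cc1)/[CH:2]=[CH:7]\[CH:6]=[CH:9]/[CH3:5]>>C=C(c1ccc(C)cc1)[CH2:2]/[CH:7]=[CH:6]\[CH:9]=[CH2:5]`.

As drawn, from left to right, this step is a [1,5]-sigmatropic hydrogen shift.

Read from the structures, H5 leaves C5, the carbon of the methyl end, and binds to C2, the chain carbon next to the carbon that bears the tolyl ring and the terminal methylene. The H5-C5 bond breaks and the H5-C2 bond forms. C5-C9 rises to a double bond, and so does C6-C7. C9-C6 drops to a single bond, and so does C7-C2. C5 ends as a methylene end, C2 as a saturated carbon. What has to be known, then? How high the saddle point lies, where H5 stands on it, and how far the bonds have come there.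

The forecaster reasoned that C2 would lose its conjugation with the alkene and the tolyl ring once it became saturated. It concluded that the step should be endergonic. It inferred that the transition state should be late, with the forming H5-C2 bond shorter than the breaking H5-C5 bond. It pictured the lowest minimum of the reactant as an extended conformer that would have to fold up before the shift. The forecaster argued that this folding and the lost conjugation at C2 should both add to the intrinsic cost of moving the hydrogen.

Now the calculation, one question at a time. Is there a saddle point joining the two ends? The optimised structure has a single imaginary frequency of 1514i cm-1. Does an intermediate interrupt the way across? The path has a single stage.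

How high is the climb? An energy means nothing until its terms are fixed: what follows is free energy (low modes after Grimme, 1 M) at ωB97M-V/def2-TZVP on geometries from B3LYP-D3(BJ)/def2-SVP in the gas phase wherever nothing else is named, with each barrier counted from the reactant at its lowest located minimum. With the saddle point and the minima on both sides kept as optimised at B3LYP-D3(BJ)/def2-SVP, the barrier in free energy (low modes after Grimme, 1 M) above the reactant at its lowest located minimum in the gas phase comes to 35.8 kcal/mol at B3LYP-D3(BJ)/def2-SVP, 37.3 kcal/mol at B3LYP-D3(BJ)/6-31G(d), 37.2 kcal/mol at B3LYP-D3(BJ)/def2-TZVP, 38.0 kcal/mol at ωB97X-D/6-311+G(d,p) and 37.9 kcal/mol at ωB97M-V/def2-TZVP. The blind forecast of 36.0 kcal/mol for the barrier in free energy (low modes after Grimme, 1 M) above the reactant at its lowest located minimum at ωB97M-V/def2-TZVP//B3LYP-D3(BJ)/def2-SVP in the gas phase lies 1.9 kcal/mol under the calculated value and counts as a hit. And the two ends of the step? Between them stands a reaction energy of 2.5 kcal/mol in free energy (low modes after Grimme, 1 M) between the separate, relaxed molecules of the two sides at ωB97M-V/def2-TZVP//B3LYP-D3(BJ)/def2-SVP in the gas phase.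

Where does the migrating atom stand? For scale, the path starts with an H5-C5 distance of 1.10 Å at the reactant end of the path and ends with an H5-C2 distance of 1.10 Å at the product end of the path. At the saddle point, the side of C2 shows an H5-C2 distance of 1.46 Å at the transition state. The forecast of 1.38 Å for H5-C2 is 0.08 Å shorter than the calculated value and counts as a hit. The side of C5 shows an H5-C5 distance of 1.43 Å. The forecast of 1.46 Å for H5-C5 is 0.03 Å longer than the calculated value and counts as a hit.

Distances alone leave the electrons unexamined, so two further measures are needed. By bond order is meant the Wiberg bond order in the IAO basis, by charge the IAO charge, at B3LYP-D3(BJ)/def2-SVP. Does the moving atom change its charge on the way? The calculation sets 0.14 e on H5 at the reactant end of the path beside 0.13 e on H5 at the transition state. The carbon it leaves has -0.38 e on C5 at the reactant end of the path and -0.34 e on C5 at the transition state. The carbon it approaches has -0.15 e on C2 at the reactant end of the path and -0.21 e on C2 at the transition state.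

What of the bonds themselves at the saddle point? The two bonds to the moving atom stand at a bond order of 0.44 for H5-C2 and a bond order of 0.46 for H5-C5. Along the chain, the two bonds that end as double bonds show a bond order of 1.42 for C5-C9 and a bond order of 1.52 for C6-C7. The two that end as single bonds show a bond order of 1.39 for C9-C6 and a bond order of 1.30 for C7-C2.

One question remains: how far has the step come at its saddle point? H5-C2 has made 47% of its change in bond order, and H5-C5 has made 52% of its change in bond order. The two forming and breaking bonds have made 50% of their change in bond order on average. The blind forecast that the transition state would be late does not hold: the saddle point is central.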